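The isobutyl member: `CC(C)C/[C:6](=[CH:1]/[O:8][C:4](C)=O)[C:7](C)=[O:9]>>CC(C)C/[C:6]([CH:1]=[O:8])=[C:7](\C)[O:9][C:4](C)=O`. The nitro member: `C[C:4](=O)[O:8]/[CH:1]=[C:6](/[N+](=O)[O-])[C:7](C)=[O:9]>>C[C:4](=O)[O:9]/[C:7](C)=[C:6](/[N+](=O)[O-])[CH:1]=[O:8]`.

The pair shown is made of two reactions of a single class: from left to right as drawn, a 1,5-shift of an acyl group between the two oxygens of an enol ester of a 1,3-dicarbonyl compound each time.

The one change between the two structures is the group on C6: an isobutyl group in the isobutyl member, a nitro group in the nitro member. On the left-hand side of each reaction stands an enol ester: C1 carries one hydrogen and O8, O8 carries the acetyl group with C4 as its carbonyl carbon, C1 and C6 share the double bond, and C6 is joined to C7, a ketone carbon with O9 as its carbonyl oxygen. On the right-hand side the acetyl group sits on O9, C7 and C6 share the double bond, and C1 with O8 makes up an aldehyde. The same bonds change in both members. O9-C4 is the new bond, and O8-C4 is lost. C7-C6 rises to a double bond, and so does C1-O8. O9-C7 drops to a single bond, and so does C6-C1. The changed group stands on C6 on both sides, directly on an atom whose bonds change, and next to C1 and C7. O8 and O9 each stand two bonds from C6, and C4 stands three bonds from it.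

For both members the reaction energy is taken between the reactant and the product, each at its lowest located minimum, right-hand side less left-hand side; two reaction energies within 1.0 kcal/mol of each other are too close to call; otherwise the more negative one is named as the lower; the four reaction energies are computed at B3LYP-D3(BJ)/def2-SVP for the gas phase; structures are not part of the comparison: reactants and products are those of B3LYP-D3(BJ)/def2-SVP, and so are the harmonic frequencies; the conditions behind a free energy are an ideal gas at 1 atm for each molecule, and 298.15 K.

The isobutyl member has a reaction energy of 3.1 kcal/mol in electronic energy, the nitro member one of 0.8 kcal/mol, so that the nitro member lies 2.3 kcal/mol lower.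

For the reaction energy in free energy the calculation returns 3.8 kcal/mol for the isobutyl member and 1.7 kcal/mol for the nitro member; the difference comes to 2.1 kcal/mol, and the lower value belongs to the nitro member.

The difference, the nitro member's reaction energy less the isobutyl member's, is what a formal exchange would cost or give: the nitro member's reaction forwards together with the isobutyl member's backwards.

As the kind of energy changes, the isobutyl member's reaction energy shifts by +0.7 kcal/mol, the nitro member's by +0.9 kcal/mol; the difference reads -2.3 kcal/mol in electronic energy and -2.1 kcal/mol in free energy and so changes by 0.2 kcal/mol.

Within the class (294 counted pairs from 224 reactions), this change of the kind of energy shifts a reaction energy by 0.4 kcal/mol and the difference within a pair by 0.4 kcal/mol, median sizes; in eight pairs out of ten the difference changes by at most 0.8 kcal/mol; for the 76 pairs that can be ranked in electronic energy, the ranking in free energy is the same in 54, reversed in none and too close to call in 22; that count includes this pair.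

Looking ahead to the next pair of this class, the difference in electronic energy is kept as the estimate in free energy, with 0.8 kcal/mol either way covering eight cases out of ten; of the 76 ranked pairs the ranking survives in 54; for a single reaction energy the median shift, 0.4 kcal/mol, is not above the 0.4 kcal/mol by which a difference changes; what is measured is the change of the kind of energy, not the error of the harmonic treatment.

Held against that rule, this pair's difference changes by 0.2 kcal/mol, within the rule's 0.8 kcal/mol; the ranking is the same both times: the nitro member lies lower in electronic energy and in free energy.

How often such an estimate holds was counted on some computed cases of the class; for further cases it may hold less often.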